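I start from the drawing: `C[S:9]Cc1ccco1.C#C[CH2:6][Br:5]>>C#C[CH2:6][S@+:9](C)Cc1ccco1.[Br-:5]`. The forecaster thought of S9 going in at C6 while Br5 would leave.

The step drawn here, read from left to right, is a bimolecular alkylation of a sulfide by an alkyl halide to a sulfonium salt. Partner A is `C[S:9]Cc1ccco1`, which bears S9, and partner B is `C#C[CH2:6][Br:5]`, which bears Br5 and C6.

I read the left side. S9 has two carbon neighbours: a methyl group and a methylene that carries a furan ring. That ring has five atoms, one of them oxygen. C6 has a bromine on one side and the alkyne on the other. I read the right side. S9 now has three carbon neighbours and a formal positive charge. Br5 stands alone as bromide, with a formal negative charge. So S9-C6 forms and C6-Br5 breaks, in the same step. The furan ring and the alkyne look the same on both sides. Two neutral molecules give two ions.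

I go back to the forecaster. The forecaster reasoned that the alkyne would ease the attack at C6. It judged bromide a good leaving group. It thought the primary carbon would be open to sulfur. It expected a barrier from these points, and it guessed a figure for it. The forecaster reasoned that sulfur would make a long bond because of its size. It expected C6-Br5 to stretch to the same length. The forecaster reasoned that ions formed from neutral partners would leave the energy of the step near balance. It concluded that the saddle point should be central.

Now the calculation. Geometry comes before energy for me. I begin at the reactant end. I find a C6-Br5 distance of 2.00 Å at the reactant end of the path there. I move to the saddle point and stay with the same bond. The optimised structure has a C6-Br5 distance of 2.61 Å at the transition state. The forecast of 2.45 Å for C6-Br5 came out 0.16 Å too short. Now the bond to sulfur, at the same point. Here the calculation places an S9-C6 distance of 2.57 Å. The forecast of 2.45 Å for S9-C6 came out 0.12 Å too short, which counts as a hit. One more length, for reference. The product has an S9-C6 distance of 1.85 Å at the product end of the path.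

Lengths are one measure. I want a second. The bond orders are of Wiberg's kind, in the IAO basis, at B3LYP-D3(BJ)/ma-def2-SVP (with p functions on hydrogen). On that scale the saddle point has an S9-C6 bond order of 0.34 at the transition state and a C6-Br5 bond order of 0.38. S9-C6 stands at 36% of its change in bond order. C6-Br5 stands at 60% of its change in bond order. On average the two forming and breaking bonds stand at 48% of their change in bond order. The same point has a synchronicity of 0.75 at the transition state. Along the path the bonds change in one stage. The blind forecast that the transition state would be central holds: the saddle point is central.

Now I turn to energy. Energies are given in electronic energy at ωB97M-V/def2-TZVP//B3LYP-D3(BJ)/ma-def2-SVP (with p functions on hydrogen) in a conductor-like polarizable continuum model of acetonitrile, unless something else is named, and a barrier is counted from the separated molecules; the geometries were optimised in that medium too.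

Which orbitals meet across the space between the partners? The gap from the HOMO of partner B to the LUMO of partner A at B3LYP-D3(BJ)/ma-def2-SVP (with p functions on hydrogen), 7.3 eV, is larger than the gap from the HOMO of partner A to the LUMO of partner B at B3LYP-D3(BJ)/ma-def2-SVP (with p functions on hydrogen), 4.8 eV. Which partner pays for the shape of the saddle point? The electronic distortion energy of partner A at B3LYP-D3(BJ)/ma-def2-SVP (with p functions on hydrogen) in a conductor-like polarizable continuum model of acetonitrile, 0.3 kcal/mol, is smaller than that of partner B, 20.2 kcal/mol. Against that cost I set an electronic interaction energy of -13.5 kcal/mol between the two distorted partners at the transition state at B3LYP-D3(BJ)/ma-def2-SVP (with p functions on hydrogen) in a conductor-like polarizable continuum model of acetonitrile.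

What does the medium do to the climb? Going from the gas phase to a conductor-like polarizable continuum model of acetonitrile at B3LYP-D3(BJ)/ma-def2-SVP (with p functions on hydrogen), both on the geometries optimised in a conductor-like polarizable continuum model of acetonitrile, in electronic energy, lowers the barrier, counted from the separated molecules, by 8.5 kcal/mol.

What separates the two sides of the step? Across it I note a reaction energy of -4.7 kcal/mol in electronic energy between the separate, relaxed molecules of the two sides at ωB97M-V/def2-TZVP//B3LYP-D3(BJ)/ma-def2-SVP (with p functions on hydrogen) in a conductor-like polarizable continuum model of acetonitrile. At this level, and between the separate molecules, the step lies further downhill than the forecaster's guess of near balance.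

One question remains: how high is the pass? With the saddle point and the minima on both sides kept as optimised at B3LYP-D3(BJ)/ma-def2-SVP (with p functions on hydrogen), the barrier in electronic energy above the separated molecules in a conductor-like polarizable continuum model of acetonitrile comes to 7.1 kcal/mol at B3LYP-D3(BJ)/ma-def2-SVP (with p functions on hydrogen), 7.8 kcal/mol at B3LYP-D3(BJ)/def2-TZVP, 16.0 kcal/mol at M06-2X/def2-TZVP, 16.8 kcal/mol at ωB97X-D/def2-TZVP and 16.6 kcal/mol at ωB97M-V/def2-TZVP. The blind forecast of 22.0 kcal/mol for the barrier in electronic energy above the separated molecules at ωB97M-V/def2-TZVP//B3LYP-D3(BJ)/ma-def2-SVP (with p functions on hydrogen) in a conductor-like polarizable continuum model of acetonitrile came out 5.4 kcal/mol too high.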